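`CC(C)(C)[C:3](=[CH2:4])[CH-:7][N+:2]#[C:9]C>>CC(C)(C)[C:3]1=[CH:7][N:2]=[C:9](C)[CH2:4]1`

`C[C:9]#[N+:2][CH-:7][C:3](Oc1ccccc1)=[CH2:4]>>C[C:9]1=[N:2][CH:7]=[C:3](Oc2ccccc2)[CH2:4]1`

One class holds both reactions shown: taken from left to right as drawn, either one is a 1,5-electrocyclisation of a C-vinyl nitrile ylide.

One group is changed between the two reactions: on C3, the tert-butyl member carries a tert-butyl group and the phenoxy member a phenoxy group. The left-hand side of each reaction is an open chain. Its methylene end, C4, is double-bonded to C3, and C3 is joined to C7, which bears a formal negative charge. C7 is joined to N2, which bears a formal positive charge and a triple bond to C9. The right-hand side of each reaction is a neutral five-membered ring of four carbons and one nitrogen. The new bond is C9-C4, and it closes the ring. No link between two atoms is gone, though the drawn bonds change: C3-C4 drops to a single bond, C7-C3 rises to a double bond, and C9-N2, triple on the left-hand side, is double on the right-hand side. Both formal charges are gone. On each side the changed group stands on C3, itself an atom whose bonds change, and C3 is bonded to C4, one end of the new bond. In the phenoxy member the atom on C3 is the oxygen, with the phenyl ring beyond it; in the tert-butyl member it is a quaternary carbon carrying three methyl groups.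

Either member's reaction energy is a difference between the reactant and the product, each at its lowest located minimum: right-hand side less left-hand side; lower means more negative or less positive, and a lower member is named only where the two differ by more than 1.0 kcal/mol; neither kind of energy has structures of its own: structures and harmonic frequencies are those of B3LYP-D3(BJ)/def2-SVP; the reaction energies compared come from the single level B3LYP-D3(BJ)/def2-SVP, for the gas phase; free energy is meant at 298.15 K, with each molecule as an ideal gas at 1 atm.

The reaction energies in electronic energy are -43.9 kcal/mol (the tert-butyl member) and -38.9 kcal/mol (the phenoxy member); the difference comes to 5.0 kcal/mol, and the lower value belongs to the tert-butyl member.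

The tert-butyl member's reaction energy in free energy amounts to -40.8 kcal/mol, the phenoxy member's to -34.8 kcal/mol: the tert-butyl member is lower in reaction energy by 6.0 kcal/mol.

The phenoxy member's reaction energy less the tert-butyl member's equals the energy of an exchange on paper, in which the phenoxy member's reaction runs forwards and the tert-butyl member's backwards.

The shifts from electronic energy to free energy are +3.1 kcal/mol (the tert-butyl member) and +4.1 kcal/mol (the phenoxy member): the difference goes from +5.0 kcal/mol to +6.0 kcal/mol, a change of 1.0 kcal/mol.

For 121 counted pairs from 108 reactions of the class, 0.7 kcal/mol is the median size of a difference's change, 3.9 kcal/mol that of a reaction energy's shift; in eight pairs out of ten the change is 1.1 kcal/mol or less; of 82 pairs with a lower member in electronic energy, that member is still the lower in free energy in 79, the other one in none, and the call is too close in 3; this pair is one of the pairs counted for the class.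

Looking ahead to the next pair of this class, estimate the difference in free energy by the one in electronic energy; eight times out of ten the two lie within 1.1 kcal/mol; the ranking is kept in 79 of 82 ranked pairs; a difference changes by 0.7 kcal/mol in the median, a reaction energy on its own shifts by 3.9 kcal/mol: at least twice as much; what is measured is the change of the kind of energy, not the error of the harmonic treatment.

This pair: a change of 1.0 kcal/mol in the difference, within the 1.1 kcal/mol that covers eight pairs in ten; the tert-butyl member stays the lower member, in electronic energy and in free energy.

How often such an estimate holds was counted on some computed cases of the class; for further cases it may hold less often.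

On the same geometries the more reliable ωB97M-V/def2-TZVP gives electronic reaction energies of -52.4 kcal/mol for the tert-butyl member and -47.1 kcal/mol for the phenoxy member.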